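`C1COC([C@@H:9]2[CH:5]=[CH:4][CH:7]=[CH:1]2)O1`

The step makes H9-C1 a new bond, and H9-C9 breaks. In the reactant `C1COC([C@@H:9]2[CH:5]=[CH:4][CH:7]=[CH:1]2)O1` the hydrogen H9 stands on C9, the ring carbon that also carries the dioxolane group; in the product `C1COC([C:9]2=[CH:5][CH:4]=[CH:7][CH2:1]2)O1` it stands on the neighbouring carbon C1. The double bonds of the five-membered carbon ring are redrawn in the same step: C9-C5 rises to a double bond, C5-C4 drops to a single bond, C4-C7 rises to a double bond, and C7-C1 drops to a single bond. The dioxolane ring is drawn alike on both sides. One saddle point lies between the two minima. How high is it, and how does the answer depend on the kind of energy, on the level of theory and on the medium in which it is quoted?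

A convention comes before any value: what follows is electronic energy at ωB97M-V/def2-TZVP on geometries from B3LYP-D3(BJ)/def2-SVP in the gas phase wherever nothing else is named, with each barrier counted from the reactant at its lowest located minimum. Under that convention the hydrogen shift has a barrier in electronic energy above the reactant at its lowest located minimum at ωB97M-V/def2-TZVP//B3LYP-D3(BJ)/def2-SVP in the gas phase that comes to 27.2 kcal/mol.

The kinds of energy are taken in turn, starting with the vibrational ground state. The calculation gives a barrier in electronic energy with zero-point energy above the reactant at its lowest located minimum at ωB97M-V/def2-TZVP//B3LYP-D3(BJ)/def2-SVP in the gas phase that comes to 24.9 kcal/mol. With thermal terms included, the same saddle point shows a barrier in enthalpy above the reactant at its lowest located minimum at ωB97M-V/def2-TZVP//B3LYP-D3(BJ)/def2-SVP in the gas phase that comes to 24.7 kcal/mol. The free energy of activation is the difference in free energy between the saddle point and the reactant minimum, with the thermal and entropic contributions of both structures included. For this step it appears as a barrier in free energy (harmonic, 1 atm) above the reactant at its lowest located minimum at ωB97M-V/def2-TZVP//B3LYP-D3(BJ)/def2-SVP in the gas phase that comes to 25.0 kcal/mol. As a correction on the geometry's own level, going from electronic energy to free energy (harmonic, 1 atm) at B3LYP-D3(BJ)/def2-SVP in the gas phase lowers the barrier, counted from the reactant at its lowest located minimum, by 2.2 kcal/mol. What does another treatment of the low modes do to that correction? Here going from electronic energy to free energy (low modes after Grimme, 1 atm) at B3LYP-D3(BJ)/def2-SVP in the gas phase lowers the barrier, counted from the reactant at its lowest located minimum, by 2.1 kcal/mol. With the standard state changed as well, the computed result is a barrier in free energy (low modes after Grimme, 1 M) above the reactant at its lowest located minimum at ωB97M-V/def2-TZVP//B3LYP-D3(BJ)/def2-SVP in the gas phase that comes to 25.0 kcal/mol.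

The next variable is the level of theory on fixed geometries. Side by side, keeping the structures of the saddle point and of the minima on both sides as B3LYP-D3(BJ)/def2-SVP gave them, the barrier in electronic energy above the reactant at its lowest located minimum in the gas phase is 26.4 kcal/mol at B3LYP-D3(BJ)/def2-SVP, 28.6 kcal/mol at B3LYP/6-31G(d), 27.6 kcal/mol at B3LYP-D3(BJ)/def2-TZVP, 24.7 kcal/mol at PBE0-D3(BJ)/def2-TZVP and 27.2 kcal/mol at ωB97M-V/def2-TZVP. Quoted as differences, set against B3LYP-D3(BJ)/def2-SVP, B3LYP/6-31G(d)//B3LYP-D3(BJ)/def2-SVP raises the barrier, counted from the reactant at its lowest located minimum, by 2.2 kcal/mol, both in electronic energy in the gas phase. With a different basis set, set against B3LYP-D3(BJ)/def2-SVP, B3LYP-D3(BJ)/def2-TZVP//B3LYP-D3(BJ)/def2-SVP raises the barrier, counted from the reactant at its lowest located minimum, by 1.2 kcal/mol, both in electronic energy in the gas phase. With a different functional, set against B3LYP-D3(BJ)/def2-SVP, PBE0-D3(BJ)/def2-TZVP//B3LYP-D3(BJ)/def2-SVP lowers the barrier, counted from the reactant at its lowest located minimum, by 1.7 kcal/mol, both in electronic energy in the gas phase.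

The medium remains, treated by two continuum models for each of two solvents. For toluene, going from the gas phase to a conductor-like polarizable continuum model of toluene at B3LYP-D3(BJ)/def2-SVP, in electronic energy, moves the barrier, counted from the reactant at its lowest located minimum, by 0.5 kcal/mol, which counts as about the same. In the other model of that solvent, going from the gas phase to the SMD (solvation model based on density) continuum model of toluene at B3LYP-D3(BJ)/def2-SVP, in electronic energy, moves the barrier, counted from the reactant at its lowest located minimum, by 0.6 kcal/mol, which counts as about the same. For acetonitrile, going from the gas phase to a conductor-like polarizable continuum model of acetonitrile at B3LYP-D3(BJ)/def2-SVP, in electronic energy, moves the barrier, counted from the reactant at its lowest located minimum, by 1.0 kcal/mol, which counts as about the same. Finally, going from the gas phase to the SMD (solvation model based on density) continuum model of acetonitrile at B3LYP-D3(BJ)/def2-SVP, in electronic energy, lowers the barrier, counted from the reactant at its lowest located minimum, by 1.4 kcal/mol.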